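How high is the barrier of this step? Let us take the drawing first and reach the energy at the end of the walk.

`Cc1nc(-c2ccccc2)oc1-c1csc(-c2ccc[c:2]([Br:3])c2)n1.[Cu:4]<-1(<-[n]2c(-c3cccc[n]31)cccc2)[N:1]1C(=O)CCC1>>[Cu:4]<-1([Br:3])([N:1]2C(=O)CCC2)([c:2]2cccc(c2)-c2nc(cs2)-c2oc(-c3ccccc3)nc2C)<-[n]2ccccc2-c2[n]1cccc2`

The step is the cleavage of an aryl-halogen bond at a neutral copper complex, an oxidative addition. The aryl bromide is a chain of rings, with a benzene ring carrying Br3 at C2, joined to a thiazole, which is joined in turn to an oxazole with a methyl group and a phenyl group. Behind the geometries and energies stands a neural network potential, OrbMol v2. Beside the aryl bromide stands the copper partner. In the starting complex Cu4 carries bipyridine and a deprotonated pyrrolidinone. N1 is the ring nitrogen of that lactam, bonded to Cu4 and to the carbonyl carbon. On the product side the bipyridine and the lactam stay on Cu4. In the drawing Cu4-C2 and Cu4-Br3 form while C2-Br3 breaks.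

The drawing leaves several questions open. Do the partners sit apart or together at the start, and where is the halide then? The two molecules form one complex at the start, and the aryl halide is not yet bound to Cu4 at the start, and its approach is part of the climb. Which spin state does the copper complex carry along the way? The complex was taken as a singlet throughout. How far has the bond between C2 and Br3 gone at the top of the climb? C2-Br3 moves from 1.89 Å through 2.27 Å in the transition structure to 2.94 Å. And how far along are the new contacts with Cu4? Cu4-C2 runs from 2.04 Å at the transition state to 1.90 Å at the end, and Cu4-Br3 is 2.37 Å at the transition state and 2.31 Å at the end. What happens to the angles around Cu4 over the same stretch? At the saddle point the angle C2-Cu4-Br3 is 61°, at the end 88°, and the angle N1-Cu4-C2 is 93° in the transition state and 84° at the end.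

OrbMol v2 imitates ωB97M-V/def2-TZVPD, and a small network trained at that level on like steps corrected the electronic energies. At the transition state Cu4-N1 is 1.97 Å, at the end 1.88 Å. Values are gas-phase electronic energy, counted from the starting minimum. Back to the student's question: the step climbs to a saddle point 30.0 kcal/mol above the start. The start is one located arrangement of the partners, in one conformer, which need not be the lowest. The end lies 22.9 kcal/mol above the start, and the product then faces 7.1 kcal/mol for the reverse step. Only this one step of the cycle was computed. One nitrogen of the chelating ligand is held only loosely by copper once this step has ended.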